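The forecaster saw the drawn structures, the list of bonds that change, and the chair shape of the ring that was asked for. It saw no energy, no distance and no bond order. The starting material is `C=C(COC(=C)OC)NC(C)=O` and the product is `C=C(CCC(=O)OC)NC(C)=O`; with labels on the reacting atoms the step reads `CO[C:6]([O:9][CH2:3][C:1](NC(C)=O)=[CH2:4])=[CH2:5]>>CO[C:6](=[O:9])[CH2:5][CH2:4][C:1](NC(C)=O)=[CH2:3]`.

Reading the drawings is simple enough. O9 links C6 to the methylene carbon C3. C6 carries a methoxy group and a terminal methylene, C5. C3 sits on C1, which carries the acetamide nitrogen and a second terminal methylene, C4. In the product C5-C4 is a new bond and O9-C3 is lost. C6-O9 rises to a double bond, the carbonyl of a methyl ester, and C3-C1 rises to a double bond as well. C5-C6 drops to a single bond, and C1-C4 drops to a single bond. The six atoms O9, C3, C1, C4, C5 and C6 make up the ring at the transition state.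

From this the forecaster reasoned toward its guesses. It thought that the methoxy oxygen on C6 would push electron density toward C5 and would steady positive character growing at C6 as O9-C3 loosens. The forecaster concluded that the transition state should therefore be dissociative in character, and that the barrier should lie under that of the unsubstituted parent rearrangement. It reasoned that the amide nitrogen would make C4 rich in electrons too, so that the bond-forming contact should not be strongly polarised and the acceleration should come from the C6 side. The forecaster expected a breaking bond stretched only moderately and a forming bond still long. It expected breaking to be somewhat more advanced than forming. The forecaster argued that the gain of a carbonyl should make the step exothermic and should pull the transition state toward the reactant side. Even so, it judged that the transition state would sit between the limits, and its guess was central.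

Now the geometry. In the optimised chair saddle point the two methylene ends stand at a C5-C4 distance of 2.44 Å at the transition state, against a C5-C4 distance of 1.54 Å at the product end of the path. On that contact, the blind forecast of 2.30 Å for C5-C4 at the transition state is 0.14 Å shorter than the calculated value and counts as a hit. The ether link starts from an O9-C3 distance of 1.44 Å at the reactant end of the path, and the saddle point has an O9-C3 distance of 1.84 Å at the transition state. The forecast of 1.92 Å for O9-C3 is 0.08 Å longer than the calculated value and counts as a hit.

Distances alone leave open how much bonding has changed, and for that a convention is needed: bond orders are Wiberg bond orders in the IAO basis and charges are IAO charges, at B3LYP-D3(BJ)/def2-SVP. The two sigma bonds appear as C5-C4 with a bond order of 0.26 at the transition state and O9-C3 with a bond order of 0.50. Around the rest of the ring the calculation finds C6-O9 with a bond order of 1.30 and C3-C1 with a bond order of 1.28, then C5-C6 with a bond order of 1.51 and C1-C4 with a bond order of 1.53. In terms of progress, C5-C4 has made 26% of its change in bond order, and O9-C3 has made 45% of its change in bond order. On average the two forming and breaking bonds stand at 36% of their change in bond order. Regarding where the saddle point lies between the two ends, the blind forecast that the transition state would be central does not hold: this is an early transition state.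

What remains is the height of the climb. For the energies, energies are given in electronic energy at ωB97M-V/def2-TZVP//B3LYP-D3(BJ)/def2-SVP in the gas phase, unless something else is named, and a barrier is counted from the reactant at its lowest located minimum. The product side comes out with a reaction energy of -39.5 kcal/mol in electronic energy between the separate, relaxed molecules of the two sides at ωB97M-V/def2-TZVP//B3LYP-D3(BJ)/def2-SVP in the gas phase. The chair saddle point gives a 27.0 kcal/mol barrier in electronic energy above the reactant at its lowest located minimum at ωB97M-V/def2-TZVP//B3LYP-D3(BJ)/def2-SVP in the gas phase. Set against this number, the blind forecast of 25.0 kcal/mol for the barrier in electronic energy above the reactant at its lowest located minimum at ωB97M-V/def2-TZVP//B3LYP-D3(BJ)/def2-SVP in the gas phase lies 2.0 kcal/mol under the calculated value and counts as a hit.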